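Two bonds have to form and two have to break in `[BH3-:1][NH3+:8].c1ccc([C:4](C2CC2)=[O:5])nc1>>[BH2:1][NH2:8].c1ccc([C@H:4](C2CC2)[OH:5])nc1`: H8-O5 and H1-C4 form, while H8-N8 and B1-H1 break. The step drawn here, read from left to right, is a transfer of two hydrogens from an amine borane to a carbonyl group. The amine borane `[BH3-:1][NH3+:8]` consists of one boron and one nitrogen, B1 and N8, joined by a single bond; as drawn, B1 carries a formal negative charge and N8 a formal positive charge. Each of these two atoms bears three hydrogens, and the two that change partners are H1 on B1 and H8 on N8. The carbonyl partner is the ketone `[O:5]=[C:4](c1ccccn1)C1CC1`, with C4 doubly bonded to O5. Beyond O5, C4 bears a cyclopropyl group and a pyridine ring, attached through the ring carbon next to the ring nitrogen. C4-O5 drops to a single bond. New in `[OH:5][C@H:4](c1ccccn1)C1CC1` are the H1-C4 and H8-O5 bonds: C4 is now a stereocentre as drawn, bearing the former H1, O5 and both rings, and O5 is a hydroxyl oxygen. In `[BH2:1][NH2:8]`, B1 and N8 each bear two hydrogens and neither carries a formal charge. Gas phase, electronic energies, barriers from the separated molecules; the geometries come from B3LYP-D3(BJ)/def2-SVP. +3.7 kcal/mol: by so much this step's barrier moves from B3LYP-D3(BJ)/def2-SVP, 3.2 kcal/mol, to B3LYP-D3(BJ)/def2-TZVP, 6.9 kcal/mol. Among the 53 steps of its class computed alike the median move is +3.6 kcal/mol; between +3.1 kcal/mol and +4.4 kcal/mol lie eight of ten: this step lies inside that span. What carries over to a next step computed alike is the barrier at B3LYP-D3(BJ)/def2-SVP plus the class's median, with an allowance of 0.8 kcal/mol, as an estimate of the barrier at B3LYP-D3(BJ)/def2-TZVP: in the class itself that held for eight of ten or more of the steps. This step itself: 3.2 kcal/mol at B3LYP-D3(BJ)/def2-SVP against 6.9 kcal/mol at B3LYP-D3(BJ)/def2-TZVP, 3.7 kcal/mol apart; with the median added 6.8 kcal/mol, 0.1 kcal/mol apart: within the allowance. This step is one of the 53 steps counted.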